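One position changes in this series: the group on the methylene carbon next to the aldehyde carbon. Eight groups are tried there: fluoro, 3-pyridyl, 4-fluorophenyl, 3-furyl, dimethylcarbamoyl, 3,5-difluorophenyl, 4-bromophenyl and 2-furyl. The other partner stays the same every time, the bromine-bearing diene `C=C/C=C/Br`. With its atoms labelled, the fluoro member is drawn as `Br/[CH:4]=[CH:8]/[CH:7]=[CH2:2].FC[CH:6]=[O:1]>>FC[C@H:6]1[C@H:4](Br)[CH:8]=[CH:7][CH2:2][O:1]1`.

I read that scheme the way I read any ring-building step. The aldehyde carbon C6 meets C4, the diene carbon that carries the bromine, and C4-C6 forms. The aldehyde oxygen O1 meets the other end of the diene, C2, and C2-O1 forms. Two bonds form, and C4, C8, C7, C2, O1 and C6 end up in one ring of six atoms, in every member. C6-O1 drops to a single bond, and C4-C8 and C7-C2 each drop to a single bond as well. C8-C7 rises to a double bond. The product, `FC[C@@H:6]1[O:1][CH2:2][CH:7]=[CH:8][C@H:4]1Br`, has one oxygen in its ring, bromine on C4, and the double bond between C8 and C7.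

What differs sits outside that ring. In all eight aldehydes one methylene carbon stands between C6 and the varied group, and the reacting atoms have the same neighbours throughout. As drawn, the members fall into three kinds. In the first kind the methylene carries no ring at all. The fluoro member, `O=CCF`, has a single fluorine there, and the dimethylcarbamoyl member, `CN(C)C(=O)CC=O`, has a second carbonyl carbon, joined to a nitrogen with two methyl groups. The second kind carries a phenyl ring with halogen on it: one fluorine in `O=CCc1ccc(F)cc1`, two fluorines in `O=CCc1cc(F)cc(F)c1` and one bromine in `O=CCc1ccc(Br)cc1`. The third kind carries a ring with a nitrogen or an oxygen in it: `O=CCc1cccnc1`, `O=CCc1ccoc1` and `O=CCc1ccco1`. In the 2-furyl member the ring oxygen stands right next to the ring carbon bound to the methylene. In the 3-furyl member one ring carbon lies between them, and the same holds for the nitrogen in the 3-pyridyl member.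

If I swap one aldehyde for another, what happens to the barrier? Do groups of one kind sit close together, and how wide is the whole spread?

Unless something else is named, barriers are counted from the separated molecules and given in electronic energy, in the gas phase, at ωB97M-V/def2-TZVP//B3LYP-D3(BJ)/def2-SVP. The members are compared by their exo transition states, and the endo ones are left out. Put the small fluoro group beside a ring with nitrogen in it, and the barrier in electronic energy above the separated molecules at ωB97M-V/def2-TZVP//B3LYP-D3(BJ)/def2-SVP in the gas phase for the fluoro member, 24.2 kcal/mol, and that for the 3-pyridyl member, 23.7 kcal/mol, are about the same. The next pair is a halogenated phenyl group and a furyl group: the barrier in electronic energy above the separated molecules at ωB97M-V/def2-TZVP//B3LYP-D3(BJ)/def2-SVP in the gas phase for the 4-fluorophenyl member, 23.7 kcal/mol, and that for the 3-furyl member, 23.3 kcal/mol, are about the same. Setting the carbonyl group beside the doubly fluorinated ring, the barrier in electronic energy above the separated molecules at ωB97M-V/def2-TZVP//B3LYP-D3(BJ)/def2-SVP in the gas phase for the dimethylcarbamoyl member, 22.2 kcal/mol, and that for the 3,5-difluorophenyl member, 23.2 kcal/mol, are about the same. The pair left over is the bromine-bearing ring and the other furyl group, where the barrier in electronic energy above the separated molecules at ωB97M-V/def2-TZVP//B3LYP-D3(BJ)/def2-SVP in the gas phase for the 4-bromophenyl member, 23.2 kcal/mol, and that for the 2-furyl member, 24.0 kcal/mol, are about the same. All eight members lie within a range of 2.0 kcal/mol between the lowest and the highest value of the barrier in electronic energy above the separated molecules at ωB97M-V/def2-TZVP//B3LYP-D3(BJ)/def2-SVP in the gas phase in the series.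

What else moves from group to group? Start with the reaction energy: how much does closing the ring give back in each member? The first kind of group gives a reaction energy for the fluoro member of -30.7 kcal/mol in electronic energy between the separate, relaxed molecules of the two sides at ωB97M-V/def2-TZVP//B3LYP-D3(BJ)/def2-SVP in the gas phase and a reaction energy for the dimethylcarbamoyl member of -28.9 kcal/mol in electronic energy between the separate, relaxed molecules of the two sides at ωB97M-V/def2-TZVP//B3LYP-D3(BJ)/def2-SVP in the gas phase. The halogenated phenyl groups give a reaction energy for the 4-fluorophenyl member of -31.2 kcal/mol in electronic energy between the separate, relaxed molecules of the two sides at ωB97M-V/def2-TZVP//B3LYP-D3(BJ)/def2-SVP in the gas phase, a reaction energy for the 3,5-difluorophenyl member of -31.8 kcal/mol in electronic energy between the separate, relaxed molecules of the two sides at ωB97M-V/def2-TZVP//B3LYP-D3(BJ)/def2-SVP in the gas phase and a reaction energy for the 4-bromophenyl member of -31.6 kcal/mol in electronic energy between the separate, relaxed molecules of the two sides at ωB97M-V/def2-TZVP//B3LYP-D3(BJ)/def2-SVP in the gas phase. The third kind gives a reaction energy for the 3-pyridyl member of -31.2 kcal/mol in electronic energy between the separate, relaxed molecules of the two sides at ωB97M-V/def2-TZVP//B3LYP-D3(BJ)/def2-SVP in the gas phase, a reaction energy for the 3-furyl member of -31.5 kcal/mol in electronic energy between the separate, relaxed molecules of the two sides at ωB97M-V/def2-TZVP//B3LYP-D3(BJ)/def2-SVP in the gas phase and a reaction energy for the 2-furyl member of -30.7 kcal/mol in electronic energy between the separate, relaxed molecules of the two sides at ωB97M-V/def2-TZVP//B3LYP-D3(BJ)/def2-SVP in the gas phase.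

Now the transition state itself. How long are the two forming bonds there? The optimised structures have 2.12 Å for C4-C6 and 2.00 Å for C2-O1 at the transition state of the fluoro member, 2.08 Å for C4-C6 and 2.00 Å for C2-O1 at the transition state of the dimethylcarbamoyl member and 2.11 Å for C4-C6 and 1.98 Å for C2-O1 at the transition state of the 2-furyl member. Among the halogenated phenyl groups the calculation finds 2.10 Å for C4-C6 and 1.99 Å for C2-O1 at the transition state of the 4-fluorophenyl member, 2.10 Å for C4-C6 and 1.99 Å for C2-O1 at the transition state of the 3,5-difluorophenyl member and 2.10 Å for C4-C6 and 1.99 Å for C2-O1 at the transition state of the 4-bromophenyl member. The two remaining rings come with 2.10 Å for C4-C6 and 1.99 Å for C2-O1 at the transition state of the 3-pyridyl member and 2.09 Å for C4-C6 and 1.99 Å for C2-O1 at the transition state of the 3-furyl member.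

Distances are one measure, and bonding is another. By bond order is meant the Wiberg bond order in the IAO basis, at B3LYP-D3(BJ)/def2-SVP. How much of its change has each new bond made at that point? I take one member of each sort that stands out on the drawing, beginning with the single fluorine. C4-C6 stands at 42% of its change in bond order at the transition state of the fluoro member, and C2-O1 stands at 38% of its change in bond order. The transition state of the fluoro member is early.

Next comes the group with the second carbonyl. C4-C6 stands at 46% of its change in bond order at the transition state of the dimethylcarbamoyl member, and C2-O1 stands at 39% of its change in bond order. The transition state of the dimethylcarbamoyl member is central.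

The ring with its oxygen right beside the point of attachment comes after that. C4-C6 stands at 43% of its change in bond order at the transition state of the 2-furyl member, and C2-O1 stands at 40% of its change in bond order. The transition state of the 2-furyl member is central.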